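In `C[C@@H:8]([O:5]N)[CH:2](O)[OH:9]>>C[C@H:8]([OH:9])[C@H:2](O)[O:5]N` the bonds to be made are C2-O5 and C8-O9, and the bonds to be broken are C2-O9 and C8-O5. The class of this step gathers steps that start from one molecule, drawn from two public data sets and recomputed alike, in each of which, as here, two carbon-oxygen bonds form and two carbon-oxygen bonds break. Membership goes by the changing bonds and by which of them share an atom, not by what else the molecule bears; the largest member has 9 non-hydrogen atoms. The reactant `C[C@@H:8]([O:5]N)[CH:2](O)[OH:9]` has a chain of three carbon atoms, with no formal charge on any atom. At its end stands C2, which carries one hydrogen and two hydroxyl groups: O9 with its hydrogen, and a second hydroxyl oxygen that bears no label. Next to it stands C8, a stereocentre with one hydrogen, a methyl group and O5. O5 links C8 to the nitrogen of a terminal amino group. C2 and C8 are joined by a single bond. At the saddle point C2, C8, O5 and O9 form a ring of four atoms. New in the product `C[C@H:8]([OH:9])[C@H:2](O)[O:5]N` are a hydroxyl group on C8, made by O9, and an oxygen-amino unit on C2, made by O5, which shares C2 with the unlabelled hydroxyl group and one hydrogen. C2 is a stereocentre as drawn there; at C8, O9 takes the position of O5 with the opposite drawn configuration. On geometries from B3LYP-D3(BJ)/def2-SVP throughout: electronic energies in the gas phase, with barriers from the minimum at the reactant end of the path. +4.0 kcal/mol: by so much this step's barrier moves from B3LYP-D3(BJ)/def2-SVP, 80.7 kcal/mol, to ωB97M-V/def2-TZVP, 84.7 kcal/mol. Of its class 127 steps are computed alike: for them that move has a median of +3.4 kcal/mol, and eight of ten lie between +0.9 kcal/mol and +5.3 kcal/mol: this step lies inside that span. With the median of the class added, the barrier at B3LYP-D3(BJ)/def2-SVP met the one at ωB97M-V/def2-TZVP within 2.5 kcal/mol in eight of ten or more of the counted steps; the same sum and allowance serve for a next step computed alike. This step's own barriers, 80.7 kcal/mol at B3LYP-D3(BJ)/def2-SVP and 84.7 kcal/mol at ωB97M-V/def2-TZVP, differ by 4.0 kcal/mol; the sum with the median, 84.1 kcal/mol, is 0.6 kcal/mol off, within the allowance. This step is itself among the 127 steps counted.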